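`CC[S@:2](=O)[O:4][CH2:7][C:3]#[C:1]c1ccc(OC)cc1>>CC[S@:2](=O)(=[O:4])[C:1](c1ccc(OC)cc1)=[C:3]=[CH2:7]`

`CC[S@:2](=O)[O:4][CH2:7][C:3]#[C:1]c1c(F)c(F)c(F)c(F)c1F>>CC[S@:2](=O)(=[O:4])[C:1](c1c(F)c(F)c(F)c(F)c1F)=[C:3]=[CH2:7]`

Each of the two reactions drawn here, read from left to right, is a [2,3] rearrangement of a propargyl sulfinate to an allenyl sulfone.

What stays the same in both reactions is the reacting framework. In the 4-methoxyphenyl member and in the pentafluorophenyl member alike, the sulfur S2 carries an ethyl group, a doubly bonded oxygen and the singly bonded oxygen O4. O4 links S2 to the methylene carbon C7, C7 is bonded to C3, and a triple bond joins C3 to C1.

In each reaction the C1-S2 bond forms and the C7-O4 bond breaks. The C1-C3 bond drops to a double bond, the C3-C7 bond rises to a double bond, and the O4-S2 bond rises to a double bond. At the transition state the reacting atoms form a ring of five atoms: C1, S2, O4, C7 and C3.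

One group differs: the one on C1. It is bonded directly to C1, an atom that gains a bond in the step, and it stays there in the product. In the 4-methoxyphenyl member it is a benzene ring with a methoxy group on the ring carbon opposite the point of attachment to C1. In the pentafluorophenyl member each of the five remaining ring carbons bears a fluorine.

The products are allenyl sulfones. C1, C3 and C7 make up the allene, with C7 as its methylene end, and C1 carries the sulfonyl sulfur S2, which keeps its ethyl group and now has two doubly bonded oxygens, O4 among them.

Two barriers that lie 1.0 kcal/mol or less apart count as too close to call; each structure is optimised at B3LYP-D3(BJ)/def2-SVP, and the harmonic frequencies are computed on it at the same level; the level B3LYP-D3(BJ)/def2-SVP and the gas phase hold for every barrier here; for either member a barrier is the height above the reactant at its lowest located minimum; 298.15 K and 1 atm, ideal gas, are the conditions of the free energies.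

For the 4-methoxyphenyl member the barrier in electronic energy is 34.0 kcal/mol, for the pentafluorophenyl member it is 35.1 kcal/mol: the 4-methoxyphenyl member has the lower one, by 1.1 kcal/mol.

In free energy the calculation gives 33.8 kcal/mol for the 4-methoxyphenyl member and 36.0 kcal/mol for the pentafluorophenyl member: the two lie 2.2 kcal/mol apart, and the 4-methoxyphenyl member has the lower barrier.

With the change of the kind of energy the 4-methoxyphenyl member's barrier moves by -0.2 kcal/mol and the pentafluorophenyl member's by +0.9 kcal/mol; the gap, the pentafluorophenyl member's barrier less the 4-methoxyphenyl member's, goes from +1.1 kcal/mol to +2.2 kcal/mol: a move of 1.1 kcal/mol.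

Over 39 counted pairs, made of 33 reactions of this class, by size, the median move is 1.1 kcal/mol for a barrier and 0.5 kcal/mol for a gap, and eight gaps of ten move by 1.6 kcal/mol or less; counted over the 13 pairs whose gap is called in electronic energy: the same order in free energy in 10, the other order in none, too close to call in 3; the count holds this pair too.

Turning to a further pair of the class, the gap in free energy is usually found within 1.6 kcal/mol of the gap in electronic energy; the barriers themselves move at least twice as far: 1.1 kcal/mol in the median against 0.5 kcal/mol; none of these numbers says how accurate the harmonic treatment is.

With 1.1 kcal/mol, the move of this pair's gap lies within the 1.6 kcal/mol that eight of ten keep; and the order stands: the lower barrier is the 4-methoxyphenyl member's in electronic energy and in free energy.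

How often such an estimate holds was counted on some computed cases of the class; for further cases it may hold less often.

A basis as small as def2-SVP describes oxidised sulfur poorly. On the same geometries the more reliable ωB97M-V/def2-TZVP gives electronic barriers of 34.8 kcal/mol for the 4-methoxyphenyl member and 27.3 kcal/mol for the pentafluorophenyl member. By those values the pentafluorophenyl member has the lower barrier, the reverse of the order found above. In free energy, by the same corrections as above, they become 34.6 kcal/mol for the 4-methoxyphenyl member and 28.2 kcal/mol for the pentafluorophenyl member, so there the pentafluorophenyl member has the lower barrier, the reverse of the order found above.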